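Question: for the ring closure of `[H]/[N:8]=[N:9]\C[CH:5]=[C:4](O)[OH:6]` to `NN1CC1C(=O)O`, how high is the barrier, and how does that number depend on the level at which the energy is evaluated?

Answer. Two bonds have to be made, N8-H6 and C5-N9, and one has to be given up, O6-H6. The labelled reaction is `[H]/[N:8]=[N:9]\C[CH:5]=[C:4](O)[OH:6]>>O[C:4](=[O:6])[CH:5]1C[N:9]1[NH2:8]`. In the reactant, H6 sits on O6, one of the two hydroxyl oxygens on C4, and C4 is doubly bonded to C5. A methylene group links C5 to N9, which is doubly bonded to N8. When H6 passes to N8, the bond O6-H6 breaks and the bond N8-H6 forms. The bond C4-O6 rises to a double bond, which turns C4 into the carbon of a carboxylic acid group. The bond C4-C5 drops to a single bond. The bond C5-N9 closes, and with the methylene carbon between these two atoms a three-membered ring results in the product. The bond N9-N8 drops to a single bond, leaving an amino group on the ring nitrogen. At the saddle point the reacting atoms H6, O6, C4, C5, N9 and N8 form a ring of six atoms.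

All of this can be read from the structures. What remains open is the energy. How high is the climb to this saddle point at the level that supplied the geometries? What do the other levels give as single points on those same structures? The convention comes before any value: the level is B3LYP-D3(BJ)/def2-SVP in the gas phase and the energies are given in electronic energy, unless something else is named; a barrier is counted from the minimum at the reactant end of the path.

As for the climb itself, the barrier in electronic energy above the minimum at the reactant end of the path in the gas phase, always with the saddle point and the minima on both sides as optimised at B3LYP-D3(BJ)/def2-SVP, comes to 42.0 kcal/mol at B3LYP-D3(BJ)/def2-SVP, 43.4 kcal/mol at B3LYP/def2-SVP and 48.3 kcal/mol at ωB97M-V/def2-TZVP.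

The reaction energies come next. The geometry's own level yields a -10.5 kcal/mol reaction energy in electronic energy between the minima at the two ends of the path at B3LYP-D3(BJ)/def2-SVP in the gas phase. The second level has a -10.6 kcal/mol reaction energy in electronic energy between the minima at the two ends of the path at B3LYP/def2-SVP//B3LYP-D3(BJ)/def2-SVP in the gas phase. The third level returns a -9.5 kcal/mol reaction energy in electronic energy between the minima at the two ends of the path at ωB97M-V/def2-TZVP//B3LYP-D3(BJ)/def2-SVP in the gas phase.

Now the shifts against the geometry's own level, in the same order. In electronic energy in the gas phase, the change from B3LYP-D3(BJ)/def2-SVP to B3LYP/def2-SVP//B3LYP-D3(BJ)/def2-SVP raises the barrier, counted from the minimum at the reactant end of the path, by 1.4 kcal/mol. In electronic energy in the gas phase, the change from B3LYP-D3(BJ)/def2-SVP to ωB97M-V/def2-TZVP//B3LYP-D3(BJ)/def2-SVP raises the barrier, counted from the minimum at the reactant end of the path, by 6.3 kcal/mol.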